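The reacting atoms of `[CH3:8][OH:4].CC(C)(c1ccccc1F)[CH:1]=[O:6]>>[CH2:8]=[O:4].CC(C)(c1ccccc1F)[CH2:1][OH:6]` carry these groups as drawn: on one side a methyl carbon bearing a hydroxyl group, on the other an aldehyde carbon bound to a quaternary carbon. As drawn, from left to right, this step is an uncatalysed transfer of two hydrogens from an alcohol to a carbonyl group. The alcohol is methanol: C8 bears three hydrogens, H8 among them, as well as O4, and O4 bears H4. The carbonyl partner is an aldehyde. Its carbon C1 bears one hydrogen and is doubly bonded to O6, and its other neighbour is the quaternary carbon, which carries two methyl groups and a benzene ring. That ring has a fluorine atom on the ring carbon next to the point of attachment. Two bonds break, H8-C8 and O4-H4, and two bonds form, H8-C1 and H4-O6. C8-O4 rises to a double bond, and C1-O6 drops to a single bond. The products are formaldehyde and a primary alcohol, in which C1 now bears two hydrogens, the former H8 being the new one, and O6 bears the former H4. In this class two molecules meet at the saddle point; level, geometries and harmonic frequencies: B3LYP-D3(BJ)/def2-SVP, gas phase; both barriers count from the separated molecules. A barrier with zero-point energy is the electronic barrier plus the change in the energy that vibrations retain at absolute zero. This step's barrier is 22.0 kcal/mol in electronic energy and 19.6 kcal/mol with zero-point energy: a correction of -2.4 kcal/mol. The class is counted over 131 steps: their median correction is -2.4 kcal/mol, and four in five of them fall between -2.9 kcal/mol and -2.0 kcal/mol; the step told here lies inside that range. Taking 2.4 kcal/mol off the electronic barrier of each of these steps gave the one with zero-point energy to within 0.5 kcal/mol in at least four cases in five: the margin to keep. Here: 22.0 kcal/mol less 2.4 kcal/mol leaves 19.6 kcal/mol, against 19.6 kcal/mol computed: 0.0 kcal/mol apart, inside the margin. B3LYP-D3(BJ)/def2-SVP puts this step's electronic barrier too low: on the same geometries ωB97M-V/def2-TZVP gives 30.9 kcal/mol.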